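The two starting molecules are `Fc1ccc([C:4]#[N+:7][CH2-:3])cc1` and `FC(F)(F)[C:6]#[CH:2]`. In the first, a methylene carbon with a formal negative charge, C3, is bonded to a positively charged nitrogen, N7, which is drawn with a triple bond to C4. C4 in turn carries a ring of six carbons with a fluorine opposite the point of attachment. In the second molecule, a triple bond joins C2, which bears only a hydrogen, and C6, which bears the trifluoromethyl group. The three-atom unit C3, N7, C4 has two carbon ends, and the alkyne has two carbons, so a five-membered ring can close in two orientations.

On the substituted carbon at unsubstituted carbon path, C4-C2 forms and C3-C6 forms, which gives `Fc1ccc([C:4]2=[N:7][CH2:3][C:6](C(F)(F)F)=[CH:2]2)cc1`; the trifluoromethyl group ends up next to the ring methylene. On the substituted carbon at substituted carbon path, C4-C6 forms and C3-C2 forms, which gives `Fc1ccc(C2=NCC=C2C(F)(F)F)cc1`; here the trifluoromethyl group ends up next to the carbon that carries the aryl group. The whole change on one of them reads `Fc1ccc([C:4]#[N+:7][CH2-:3])cc1.FC(F)(F)[C:6]#[CH:2]>>Fc1ccc([C:4]2=[N:7][CH2:3][C:6](C(F)(F)F)=[CH:2]2)cc1`.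

From the structures alone, the forecaster pictured C3 as the nucleophilic end of the three-atom unit and C4 as its electrophilic end, which is probably mistaken, since in a nitrile ylide of this kind the nucleophilic end is usually the nitrile carbon, here C4. The forecaster reasoned that a nucleophile should add at C2, since the negative charge that develops would then sit on C6 beside the trifluoromethyl group. It reasoned that the bond from C3 would be the one that runs ahead. The pairing of C3 with C2 was thought to suit this demand, while the pairing of C3 with C6 was expected to leave the developing charge on a carbon with no such neighbour. The closeness of the aryl and trifluoromethyl groups should matter little, in the forecaster's view. The forecaster expected that the substituted carbon at substituted carbon path would have the lower barrier.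

For all energies that come next, the level is ωB97M-V/def2-TZVP//B3LYP-D3(BJ)/def2-SVP in the gas phase and the energies are given in electronic energy, unless something else is named; a barrier is counted from the separated molecules. On the two barriers: the blind forecast that the substituted carbon at substituted carbon path would have the lower barrier does not hold: the barrier in electronic energy above the separated molecules at ωB97M-V/def2-TZVP//B3LYP-D3(BJ)/def2-SVP in the gas phase on the substituted carbon at unsubstituted carbon path, 1.9 kcal/mol, and that on the substituted carbon at substituted carbon path, 1.2 kcal/mol, are about the same.

The geometries of the two saddle points come next. The optimised structure of one path has C4-C2 at 2.51 Å and C3-C6 at 2.56 Å at the transition state of the substituted carbon at unsubstituted carbon path. Its rival shows C4-C6 at 2.50 Å and C3-C2 at 2.53 Å at the transition state of the substituted carbon at substituted carbon path. For what is said of charges and of the progress of bonds, charges are IAO charges and bond orders are Wiberg bond orders in the IAO basis, at B3LYP-D3(BJ)/def2-SVP. Within each structure the two new bonds can be set against each other: at the transition state of the substituted carbon at unsubstituted carbon path, C4-C2 and C3-C6 are about equally far along, and C3-C2 and C4-C6 are about equally far along at the transition state of the substituted carbon at substituted carbon path. As to the place of the saddle points along the way, the transition state is early in both paths.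

The charges on the alkyne carbons are where the two structures can be told apart. The calculation finds -0.16 e on C2 at the transition state of the substituted carbon at unsubstituted carbon path and -0.14 e on C6. In the other orientation there are -0.12 e on C6 at the transition state of the substituted carbon at substituted carbon path and -0.19 e on C2. On the side of the three-atom unit, the two paths are about the same in the charge on C4 and the charge on C3, all at the transition state.

The products are the next point of comparison: the reaction energy in electronic energy between the separate, relaxed molecules of the two sides at ωB97M-V/def2-TZVP//B3LYP-D3(BJ)/def2-SVP in the gas phase on the substituted carbon at unsubstituted carbon path, -103.3 kcal/mol, is lower than that on the substituted carbon at substituted carbon path, -101.3 kcal/mol. At the level of the geometries themselves, the barrier in electronic energy above the separated molecules at B3LYP-D3(BJ)/def2-SVP in the gas phase on the substituted carbon at unsubstituted carbon path, -1.2 kcal/mol, is higher than that on the substituted carbon at substituted carbon path, -2.5 kcal/mol.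

Back at the level named at the outset, the barrier in electronic energy above the separated molecules at ωB97M-V/def2-TZVP//B3LYP-D3(BJ)/def2-SVP in the gas phase of the substituted carbon at substituted carbon path and that of the substituted carbon at unsubstituted carbon path lie 0.7 kcal/mol apart, which counts as about the same. On the question of regiochemistry, the substituted carbon at substituted carbon path and the substituted carbon at unsubstituted carbon path lie too close to name a winner.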